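`O=[C:7]([CH:8]=[N+:1]=[N-:3])[CH2:4]C1OCCO1>>[N:3]#[N:1].O=[C:7]=[CH:8][CH2:4]C1OCCO1`

`CC(=O)OC[CH2:4][C:7](=O)[CH:8]=[N+:1]=[N-:3]>>CC(=O)OC[CH2:4][CH:8]=[C:7]=O.[N:1]#[N:3]`

The two reactions shown share their class: either one, taken from left to right as drawn, is a Wolff rearrangement.

The single change between the two structures is the group on C4. The 1,3-dioxolan-2-yl member has a five-membered ring there, joined to C4 through the ring carbon that stands between the two ring oxygens; the acetoxymethyl member has a methylene carbon there, and that carbon bears the ester oxygen. The left-hand side of each reaction holds one molecule, a diazo ketone: C7 is the carbonyl carbon, C8 the diazo carbon with its hydrogen, N1 and N3 the diazo nitrogens, and C4 a methylene carbon joined to C7. The right-hand side holds two molecules: dinitrogen, made of N1 and N3, and a ketene in which C7 bears the oxygen and C8 bears C4. In both members the right-hand side has a new bond, C4-C8, and C4-C7 and C8-N1 are gone. C7-C8 rises to a double bond, and N1-N3 is drawn triple on the right-hand side. The changed group sits directly on C4, an atom whose bonds change, on both sides.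

Two reaction energies within 1.0 kcal/mol of each other are too close to call; otherwise the more negative one is named as the lower; structures are not part of the comparison: reactants and products are the gas-phase ones in both media; only the medium changes; the reaction energies stay electronic and at B3LYP-D3(BJ)/def2-SVP; a reaction energy is, for both members, the difference between the separate, relaxed molecules of the two sides, left-hand side subtracted from right-hand side.

The reaction energies in the gas phase are -23.7 kcal/mol (the 1,3-dioxolan-2-yl member) and -22.2 kcal/mol (the acetoxymethyl member); the 1,3-dioxolan-2-yl member's reaction energy is the lower of the two, by 1.5 kcal/mol.

Taken in a conductor-like polarizable continuum model of toluene, the reaction energy is -22.1 kcal/mol in the 1,3-dioxolan-2-yl member's case and -20.7 kcal/mol in the acetoxymethyl member's: the 1,3-dioxolan-2-yl member is lower in reaction energy by 1.4 kcal/mol.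

The difference, the acetoxymethyl member's reaction energy less the 1,3-dioxolan-2-yl member's, is itself a reaction energy: that of a formal exchange, the acetoxymethyl member's reaction run forwards and the 1,3-dioxolan-2-yl member's run backwards.

Between the gas phase and the conductor-like model of toluene the shifts in reaction energy are +1.6 kcal/mol for the 1,3-dioxolan-2-yl member, +1.5 kcal/mol for the acetoxymethyl member; the difference between the two changes by 0.1 kcal/mol, from +1.5 kcal/mol to +1.4 kcal/mol.

The count for this class covers 135 pairs built from 108 reactions: this change of medium shifts a reaction energy by 1.4 kcal/mol and the difference within a pair by 0.3 kcal/mol, median sizes; in eight pairs out of ten the difference changes by at most 0.6 kcal/mol; of 63 pairs with a lower member in the gas phase, that member is still the lower in the conductor-like model of toluene in 58, the other one in none, and the call is too close in 5; that count includes this pair.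

If a further pair from the class is to be judged, the difference in the conductor-like model of toluene can be put equal to the one in the gas phase, a rule that is off by 0.6 kcal/mol or less eight times out of ten; the lower member stays the lower in 58 of 63 pairs that can be ranked; the 0.3 kcal/mol of a difference compares with 1.4 kcal/mol for a reaction energy on its own: at least double; agreement between the two settings is counted; the accuracy of the continuum model is a separate matter.

This pair: a change of 0.1 kcal/mol in the difference, within the 0.6 kcal/mol that covers eight pairs in ten; the ranking is the same both times: the 1,3-dioxolan-2-yl member lies lower in the gas phase and in the conductor-like model of toluene.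

How often such an estimate holds was counted on some computed cases of the class; for further cases it may hold less often.

B3LYP-D3(BJ)/def2-SVP puts the gas-phase reaction energies too high: on the same geometries ωB97M-V/def2-TZVP gives -35.3 kcal/mol for the 1,3-dioxolan-2-yl member and -34.0 kcal/mol for the acetoxymethyl member.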